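On the left of `C[C:3]#[N+:7][N-:4]/[CH:6]=[N:9]/c1cccc(C(F)(F)F)c1>>C[c:3]1[n:7][n:4][cH:6][n:9]1-c1cccc(C(F)(F)F)c1`, C3 carries a methyl group, N9 carries a phenyl ring with a trifluoromethyl group on it, and C6, bonded to both N4 and N9, carries one hydrogen. N7 stands next to C3 with a formal plus charge, and N4 stands next to N7 with a formal minus charge. The chain runs C3, N7, N4, C6, N9, and its two ends are unbonded on the left. C3-N9 forms, so a ring closes. The ring of the drawn product has five atoms.

As drawn, from left to right, this step is a ring closure of an N-imidoyl nitrile imine to a 4H-1,2,4-triazole.

How high is the saddle point between these two structures? Does that height stay put when the kind of energy changes, or the level of theory, or the medium? The setting, unless another is named: electronic energy, ωB97M-V/def2-TZVP//B3LYP-D3(BJ)/def2-SVP, the gas phase, with a barrier measured from the reactant at its lowest located minimum. In the calculation, the ring closure faces a 4.9 kcal/mol barrier at ωB97M-V/def2-TZVP//B3LYP-D3(BJ)/def2-SVP in the gas phase, in electronic energy, above the reactant at its lowest located minimum.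

Which number comes with each kind of energy? Zero-point energy enters next, and the closure shows a 4.3 kcal/mol barrier at ωB97M-V/def2-TZVP//B3LYP-D3(BJ)/def2-SVP in the gas phase, in electronic energy with zero-point energy, above the reactant at its lowest located minimum. One step on, the calculation has a 3.8 kcal/mol barrier at ωB97M-V/def2-TZVP//B3LYP-D3(BJ)/def2-SVP in the gas phase, in enthalpy, above the reactant at its lowest located minimum. Free energy comes next, as a 4.6 kcal/mol barrier at ωB97M-V/def2-TZVP//B3LYP-D3(BJ)/def2-SVP in the gas phase, in free energy (harmonic, 1 atm), above the reactant at its lowest located minimum. The treatment of low modes after Grimme places each vibration's entropy between that of a harmonic oscillator and that of a free rotor, nearer the rotor the softer the vibration, and it leaves zero-point energy and enthalpy harmonic. This treatment brings a 4.6 kcal/mol barrier at ωB97M-V/def2-TZVP//B3LYP-D3(BJ)/def2-SVP in the gas phase, in free energy (low modes after Grimme, 1 atm), above the reactant at its lowest located minimum. The standard state is the remaining choice, and the closure then has a 4.6 kcal/mol barrier at ωB97M-V/def2-TZVP//B3LYP-D3(BJ)/def2-SVP in the gas phase, in free energy (harmonic, 1 M), above the reactant at its lowest located minimum and, with both choices made, a 4.6 kcal/mol barrier at ωB97M-V/def2-TZVP//B3LYP-D3(BJ)/def2-SVP in the gas phase, in free energy (low modes after Grimme, 1 M), above the reactant at its lowest located minimum.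

What do other levels say on the same geometries? Level after level on the same structures (the saddle point and the minima on both sides, from B3LYP-D3(BJ)/def2-SVP), the barrier in electronic energy above the reactant at its lowest located minimum in the gas phase reads 6.2 kcal/mol at B3LYP-D3(BJ)/def2-SVP, 6.6 kcal/mol at M06-2X/6-31G(d), 7.3 kcal/mol at M06-2X/def2-TZVP, 5.6 kcal/mol at ωB97X-D/6-311+G(d,p) and 4.9 kcal/mol at ωB97M-V/def2-TZVP. Each of these can be set against the level of the geometries. With B3LYP-D3(BJ)/def2-SVP as the reference, M06-2X/6-31G(d)//B3LYP-D3(BJ)/def2-SVP moves the barrier, counted from the reactant at its lowest located minimum, by no more than 0.4 kcal/mol, in electronic energy in the gas phase: the two values count as about the same. Likewise, with B3LYP-D3(BJ)/def2-SVP as the reference, M06-2X/def2-TZVP//B3LYP-D3(BJ)/def2-SVP gives a barrier, counted from the reactant at its lowest located minimum, that is 1.1 kcal/mol higher, in electronic energy in the gas phase. In turn, with B3LYP-D3(BJ)/def2-SVP as the reference, ωB97X-D/6-311+G(d,p)//B3LYP-D3(BJ)/def2-SVP moves the barrier, counted from the reactant at its lowest located minimum, by no more than 0.6 kcal/mol, in electronic energy in the gas phase: the two values count as about the same.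

What remains is the medium: what does a continuum around the molecule do to the barrier? Going from the gas phase to a conductor-like polarizable continuum model of acetonitrile at B3LYP-D3(BJ)/def2-SVP, in electronic energy, moves the barrier, counted from the reactant at its lowest located minimum, by 0.9 kcal/mol: the two values count as about the same, and going from the gas phase to the SMD (solvation model based on density) continuum model of acetonitrile at B3LYP-D3(BJ)/def2-SVP, in electronic energy, moves the barrier, counted from the reactant at its lowest located minimum, by 0.9 kcal/mol: the two values count as about the same. For the second medium, going from the gas phase to a conductor-like polarizable continuum model of toluene at B3LYP-D3(BJ)/def2-SVP, in electronic energy, moves the barrier, counted from the reactant at its lowest located minimum, by 0.4 kcal/mol: the two values count as about the same, and going from the gas phase to the SMD (solvation model based on density) continuum model of toluene at B3LYP-D3(BJ)/def2-SVP, in electronic energy, moves the barrier, counted from the reactant at its lowest located minimum, by 0.6 kcal/mol: the two values count as about the same.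

Where does the step lead? The closure shows a -47.1 kcal/mol reaction energy at B3LYP-D3(BJ)/def2-SVP in the gas phase, in electronic energy, between the minima at the two ends of the path. The step has a -54.8 kcal/mol reaction energy at ωB97M-V/def2-TZVP//B3LYP-D3(BJ)/def2-SVP in the gas phase, in electronic energy, between the minima at the two ends of the path.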